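The groups on and next to the reacting atoms can be read straight off the drawing: `Fc1ccc([N:1]=[N+:8]=[N-:5])cc1.CC(=O)OC[C:9]#[C:2]C>>CC(=O)OC[c:9]1[n:1](-c2ccc(F)cc2)[n:8][n:5][c:2]1C`. As drawn, from left to right, this step is a 1,3-dipolar cycloaddition of an azide to an alkyne.

The azide is a chain of three nitrogens. N1 is bonded to a benzene ring that has a fluorine para to it. N8 is the central nitrogen and carries the formal plus charge, and N5 is the terminal nitrogen and carries the formal minus charge. The alkyne has its triple bond between C9 and C2. C2 carries a methyl group. C9 carries a methylene group, and that methylene is bonded to the oxygen of an acetate ester, which places this oxygen one carbon away from the reacting atom.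

Two bonds form, both between the two molecules: N1-C9 and N5-C2. The two outer nitrogens of the azide each take one alkyne carbon, with N1 going to the carbon that bears the methylene group and N5 going to the carbon that bears the methyl group. The product is a triazole, a five-membered ring of three nitrogens and two carbons. The fluorophenyl group sits on N1 in this ring, and N8 and N5 carry no substituent. C9-C2, drawn as a triple bond in the alkyne, is a ring bond of the triazole.

The structures are the gas-phase ones throughout, and a solvent model is laid on them in single-point calculations; the level is B3LYP-D3(BJ)/def2-SVP throughout, and the kind of energy is electronic; every barrier is taken from the separated molecules. This step has a barrier of 11.2 kcal/mol in the gas phase and one of 13.8 kcal/mol in a conductor-like polarizable continuum model of acetonitrile, a shift of +2.6 kcal/mol with the change of medium. Across the 486 steps counted in this class, the same change of medium shifts the barrier by +2.0 kcal/mol in the median, and by +1.0 kcal/mol to +3.1 kcal/mol in eight of ten; this step is one of the counted; it lies within that span. If a further step of this class is in question, its barrier in the gas phase plus 2.0 kcal/mol stands for the one in the conductor-like model of acetonitrile; the margin that goes with the estimate is 1.1 kcal/mol (so far does the span reach from its median); the margin tells how well the one medium's barrier can stand in for the other's, nothing on the continuum model's accuracy; more than half of the median shift is margin here (1.1 kcal/mol of 2.0 kcal/mol): the direction carries to a further step, the size much less so. Worked through for this step, 11.2 kcal/mol plus 2.0 kcal/mol equals 13.2 kcal/mol; the calculation in the conductor-like model of acetonitrile gives 13.8 kcal/mol, a distance of 0.6 kcal/mol, inside the margin; with nothing added the gap would be 2.6 kcal/mol.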